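`C[NH+:2](/[N:8]=[CH:4]\[CH-:9]N)[CH3:5]`

Two bonds carry this step: C5-N2 breaks and C9-C5 forms. In the starting material `C[NH+:2](/[N:8]=[CH:4]\[CH-:9]N)[CH3:5]` the methyl carbon C5 sits on N2, a nitrogen drawn with a positive charge that also holds another methyl group, one hydrogen and the neighbouring nitrogen N8. From N8 a double bond runs to C4, and C4 is joined to C9, the carbon drawn with the negative charge and bearing the amino group. The methyl group leaves N2 and arrives at C9, so both formal charges vanish in the same step. The product `C[NH:2]/[N:8]=[CH:4]\[CH:9](N)[CH3:5]` is a neutral molecule in which N2 keeps one methyl group and its hydrogen, and C9 has become a carbon with four single bonds, one of them to the methyl group.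

Read along the chain, the methyl carbon travels from N2 past N8 and C4 to C9. The chain itself stays connected throughout, and the double bond between C4 and N8 is drawn in the same place on both sides of the arrow.

For a chemist who wants to use such a result, the open questions are practical ones. How high is the saddle point for handing a methyl group from the charged nitrogen to the charged carbon? How does that number read when the energy is evaluated again at other levels on the same structures? What does cancelling the two charges return in energy?

A word on conventions comes before any number: what follows is electronic energy at B3LYP-D3(BJ)/def2-SVP in the gas phase wherever nothing else is named, with each barrier counted from the minimum at the reactant end of the path.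

For the height of the saddle point, keeping the structures of the saddle point and of the minima on both sides as B3LYP-D3(BJ)/def2-SVP gave them, the barrier in electronic energy above the minimum at the reactant end of the path in the gas phase is 39.6 kcal/mol at B3LYP-D3(BJ)/def2-SVP, 46.7 kcal/mol at M06-2X/def2-TZVP and 46.5 kcal/mol at ωB97M-V/def2-TZVP.

Now the other end of the path, where the neutral product lies. At the level that supplied the structures, the calculation finds a -33.4 kcal/mol reaction energy in electronic energy between the minima at the two ends of the path at B3LYP-D3(BJ)/def2-SVP in the gas phase. The next level returns a -32.1 kcal/mol reaction energy in electronic energy between the minima at the two ends of the path at M06-2X/def2-TZVP//B3LYP-D3(BJ)/def2-SVP in the gas phase. The remaining level yields a -32.9 kcal/mol reaction energy in electronic energy between the minima at the two ends of the path at ωB97M-V/def2-TZVP//B3LYP-D3(BJ)/def2-SVP in the gas phase.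

That leaves the shifts in the barrier, taken in the same order of levels. Set against B3LYP-D3(BJ)/def2-SVP, M06-2X/def2-TZVP//B3LYP-D3(BJ)/def2-SVP raises the barrier, counted from the minimum at the reactant end of the path, by 7.1 kcal/mol, both in electronic energy in the gas phase. Set against B3LYP-D3(BJ)/def2-SVP, ωB97M-V/def2-TZVP//B3LYP-D3(BJ)/def2-SVP raises the barrier, counted from the minimum at the reactant end of the path, by 6.9 kcal/mol, both in electronic energy in the gas phase.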